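`C[C:4](=[CH2:7])[CH-:3][N+:9](c1c(F)c(F)c(F)c(F)c1F)=[CH2:2]`

I start with what is attached where. C3 carries the negative charge as drawn and sits on N9, which carries the positive charge. N9 bears a pentafluorophenyl group and is double-bonded to the methylene carbon C2. On the other side of C3 stands C4, which bears a methyl group and is double-bonded to the methylene carbon C7. So the chain runs C2, N9, C3, C4, C7, with a methylene carbon at each end. Here is the step as drawn: `C[C:4](=[CH2:7])[CH-:3][N+:9](c1c(F)c(F)c(F)c(F)c1F)=[CH2:2]>>C[C:4]1=[CH:3][N:9](c2c(F)c(F)c(F)c(F)c2F)[CH2:2][CH2:7]1`.

The step drawn here, read from left to right, is a 1,5-electrocyclisation of a C-vinyl azomethine ylide.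

Now I read the changes off the two sides. C2-C7 forms. C3-C4 rises to a double bond. N9-C2 drops to a single bond. C4-C7 drops to a single bond. The product has a five-membered ring. It carries no formal charges as drawn. The methyl group stays on C4, and the pentafluorophenyl group stays on N9.

So what is open? How high is the saddle point between these two structures? When I quote that height, what exactly am I quoting? How far does the number move with the method? What does a surrounding medium do to it? I take these one at a time.

I need a convention before any number. Energies are given in electronic energy at ωB97M-V/def2-TZVP//B3LYP-D3(BJ)/def2-SVP in the gas phase, unless something else is named, and a barrier is counted from the reactant at its lowest located minimum. For this step I write down an 8.2 kcal/mol barrier in electronic energy above the reactant at its lowest located minimum at ωB97M-V/def2-TZVP//B3LYP-D3(BJ)/def2-SVP in the gas phase.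

That is one number for one saddle point. Now I hold the structures still and swap the method for the energy. With the saddle point and the minima on both sides kept as optimised at B3LYP-D3(BJ)/def2-SVP, the barrier in electronic energy above the reactant at its lowest located minimum in the gas phase comes to 8.2 kcal/mol at B3LYP-D3(BJ)/def2-SVP, 9.3 kcal/mol at B3LYP-D3(BJ)/def2-TZVP, 6.7 kcal/mol at M06-2X/6-31G(d), 7.5 kcal/mol at PBE0-D3(BJ)/def2-SVP and 8.2 kcal/mol at ωB97M-V/def2-TZVP.

Next I line each method up against the level of the geometry. Going from B3LYP-D3(BJ)/def2-SVP to B3LYP-D3(BJ)/def2-TZVP//B3LYP-D3(BJ)/def2-SVP, in electronic energy in the gas phase, raises the barrier, counted from the reactant at its lowest located minimum, by 1.1 kcal/mol. I go on to the next method: going from B3LYP-D3(BJ)/def2-SVP to M06-2X/6-31G(d)//B3LYP-D3(BJ)/def2-SVP, in electronic energy in the gas phase, lowers the barrier, counted from the reactant at its lowest located minimum, by 1.5 kcal/mol. Then the remaining one: going from B3LYP-D3(BJ)/def2-SVP to PBE0-D3(BJ)/def2-SVP//B3LYP-D3(BJ)/def2-SVP, in electronic energy in the gas phase, moves the barrier, counted from the reactant at its lowest located minimum, by 0.7 kcal/mol, which counts as about the same.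

Last, the medium around the molecule. I begin with one solvent and its two continuum models: going from the gas phase to a conductor-like polarizable continuum model of acetonitrile at B3LYP-D3(BJ)/def2-SVP, in electronic energy, moves the barrier, counted from the reactant at its lowest located minimum, by 0.1 kcal/mol, which counts as about the same, and going from the gas phase to the SMD (solvation model based on density) continuum model of acetonitrile at B3LYP-D3(BJ)/def2-SVP, in electronic energy, moves the barrier, counted from the reactant at its lowest located minimum, by 0.6 kcal/mol, which counts as about the same. I turn to the other solvent and its two models: going from the gas phase to a conductor-like polarizable continuum model of toluene at B3LYP-D3(BJ)/def2-SVP, in electronic energy, moves the barrier, counted from the reactant at its lowest located minimum, by 0.0 kcal/mol, which counts as about the same, and going from the gas phase to the SMD (solvation model based on density) continuum model of toluene at B3LYP-D3(BJ)/def2-SVP, in electronic energy, moves the barrier, counted from the reactant at its lowest located minimum, by 0.5 kcal/mol, which counts as about the same.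

Where does the step lead? The path closes with a reaction energy of -48.2 kcal/mol in electronic energy between the minima at the two ends of the path at B3LYP-D3(BJ)/def2-SVP in the gas phase. It also has a reaction energy of -51.8 kcal/mol in electronic energy between the minima at the two ends of the path at ωB97M-V/def2-TZVP//B3LYP-D3(BJ)/def2-SVP in the gas phase.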